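Look at the reaction as drawn: `C/[N+:9]([CH2-:2])=[CH:4]/C.C/[CH:5]=[CH:1]\CC#N>>C[N:9]1[CH2:2][C@@H:5](C)[C@@H:1](CC#N)[C@H:4]1C`. On the left you have a chain of three atoms, C2, N9 and C4, and the alkene `C/[CH:5]=[CH:1]\CC#N`. C2 is a methylene end with the formal negative charge, N9 carries the formal positive charge and a methyl group, and C4 carries a hydrogen and a methyl group. On the alkene, C5 carries a methyl group and C1 a cyanomethyl group.

What happens to these atoms? Two bonds form, C4-C1 and C2-C5, and C1-C5 and C4-N9 each drop to a single bond. The product `C[C@@H:5]1[CH2:2][N:9](C)[C@H:4](C)[C@@H:1]1CC#N` holds a ring of five atoms: N9, C2, C5, C1 and C4. The same two bonds form in all four members of this series.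

Where do the members differ? In one place: the group on C4, attached directly to a reacting atom. The alkene stays the same throughout. You have met the methyl member already. The vinyl member starts from `C=C/[CH:4]=[N+:9](\[CH2-:2])C`, the acetyl member from `[CH2-:2]/[N+:9](C)=[CH:4]\[C:3](C)=O` and the ethyl member from `[CH2-:2]/[N+:9](C)=[CH:4]\CC`. In the acetyl member, the atom attached to C4 is the carbonyl carbon C3.

Now group them as drawn. In the methyl and ethyl members, C4 is attached to a saturated carbon. In the vinyl and acetyl members, C4 is attached to a carbon that carries a double bond: to another carbon in the vinyl group, to oxygen in the acetyl group.

That leaves you with two open questions. How high is the barrier in each member? And which other quantity changes from member to member along with it?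

Let us turn to the energies. Unless the sentence names something else, read every energy as electronic energy at ωB97M-V/def2-TZVP on geometries from B3LYP-D3(BJ)/def2-SVP in the gas phase and every barrier as measured from the separated molecules. So how do the four barriers stand? In rising order of the barrier in electronic energy above the separated molecules at ωB97M-V/def2-TZVP//B3LYP-D3(BJ)/def2-SVP in the gas phase: the ethyl member, -0.2 kcal/mol, and the methyl member, -0.1 kcal/mol, and the vinyl member, 0.0 kcal/mol, about the same; the acetyl member, 3.3 kcal/mol. Across the four, you get a range of 3.5 kcal/mol between the lowest and the highest value of the barrier in electronic energy above the separated molecules at ωB97M-V/def2-TZVP//B3LYP-D3(BJ)/def2-SVP in the gas phase in the series.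

Which quantity should you try next? Take the reaction energy, for the step from the two separate reactants to the ring. In rising order of the reaction energy in electronic energy between the separate, relaxed molecules of the two sides at ωB97M-V/def2-TZVP//B3LYP-D3(BJ)/def2-SVP in the gas phase: the methyl member, -71.1 kcal/mol, and the ethyl member, -70.8 kcal/mol, about the same; the vinyl member, -68.7 kcal/mol; the acetyl member, -57.0 kcal/mol.

Now go to the saddle point itself, where you can measure the two new bonds. Take C2-C5 alone. In rising order of the length of C2-C5 at the transition state: the acetyl member, 2.09 Å; the vinyl member, 2.29 Å; the methyl member, 2.43 Å, and the ethyl member, 2.45 Å, about the same.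

What about the other new bond? Set the pair side by side within each saddle point, and begin with the group that has a double bond next to C4. Here C4-C1 at the transition state of the acetyl member, 2.66 Å, is longer than C2-C5, 2.09 Å, and C2-C5 at the transition state of the vinyl member, 2.29 Å, is shorter than C4-C1, 2.63 Å. In the group with a saturated carbon on C4, C4-C1 at the transition state of the methyl member, 2.49 Å, is longer than C2-C5, 2.43 Å, and C2-C5 at the transition state of the ethyl member, 2.45 Å, is shorter than C4-C1, 2.52 Å.

Distances give you one view of a saddle point, and bond orders give you another. For those you need the convention: bond orders are Wiberg bond orders in the IAO basis, at B3LYP-D3(BJ)/def2-SVP.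

How far along is each reaction? The transition state is early in all four members, and on average the two forming bonds stand at 33% of their change in bond order at the transition state of the acetyl member. For the ethyl member, on average the two forming bonds stand at 24% of their change in bond order at the transition state of the ethyl member. The two remaining members come next: on average the two forming bonds stand at 25% of their change in bond order at the transition state of the vinyl member, and on average the two forming bonds stand at 25% of their change in bond order at the transition state of the methyl member.

Which of the two new bonds has come further? C2-C5 is further along than C4-C1 at the transition state of the acetyl member. In the two members with a saturated carbon on C4, the answer runs like this: at the transition state of the ethyl member, C2-C5 and C4-C1 are about equally far along, and at the transition state of the methyl member, C2-C5 and C4-C1 are about equally far along.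

One question remains for you: how evenly do the two bonds change in each member? In rising order of the synchronicity at the transition state: the acetyl member, 0.69; the vinyl member, 0.80; the ethyl member, 0.95, and the methyl member, 0.95, about the same.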